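`COc1ccc(/[N:7]=[CH:2]/[CH:5]=[C:1](C)[CH3:3])cc1>>COc1ccc([NH:7]/[CH:2]=[CH:5]\[C:1](C)=[CH2:3])cc1`

`C[C:1]([CH3:3])=[CH:5]/[CH:2]=[N:7]/C1CC1>>C[C:1](=[CH2:3])/[CH:5]=[CH:2]\[NH:7]C1CC1`

As drawn, from left to right, either reaction is a [1,5] sigmatropic shift of hydrogen from a methyl group, cis to the imine carbon and facing the lone pair of nitrogen, to the nitrogen of a 1-azadiene, giving a dienamine.

Same core in the 4-methoxyphenyl member and the cyclopropyl member. Each reactant has the chain N7, C2, C5, C1, with double bonds at C2-N7 and C1-C5 and a single bond at C5-C2. C2 and C5 carry one hydrogen each. C1 carries two methyl groups, and C3 is the carbon of the one that holds H3. The bond changes are common to both reactions: H3-C3 breaks and H3-N7 forms, which hands H3 from carbon to nitrogen. C3-C1 rises to a double bond, C5-C2 rises to a double bond, C1-C5 drops to a single bond and C2-N7 drops to a single bond.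

The one group that changes is the substituent on N7, attached through a ring carbon. It sits directly on a reacting atom, one that gains a bond. The 4-methoxyphenyl group is a six-membered benzene ring with a methoxy group opposite the ring carbon that links it to the rest of the molecule. The cyclopropyl group is a three-membered carbon ring.

Each product is a neutral dienamine: N7 holds the former H3, the varied group and C2, and C3 is a methylene end on C1.

Gaps of 1.0 kcal/mol or less are left uncalled; the geometries come from the gas phase for both media; both members' barriers are counted from the reactant at its lowest located minimum; the kind of energy and the level stay the same throughout: electronic energy, at B3LYP-D3(BJ)/def2-SVP.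

For the 4-methoxyphenyl member the barrier in the gas phase is 25.8 kcal/mol, for the cyclopropyl member it is 28.6 kcal/mol; the 4-methoxyphenyl member's is the lower by 2.8 kcal/mol.

In a conductor-like polarizable continuum model of toluene, the 4-methoxyphenyl member has a barrier of 26.0 kcal/mol and the cyclopropyl member one of 29.4 kcal/mol; the gap is 3.4 kcal/mol, and the lower barrier is the 4-methoxyphenyl member's.

Between the gas phase and the conductor-like model of toluene the two barriers move by +0.2 kcal/mol (the 4-methoxyphenyl member) and +0.8 kcal/mol (the cyclopropyl member): the gap (the cyclopropyl member's barrier less the 4-methoxyphenyl member's) goes from +2.8 kcal/mol to +3.4 kcal/mol and so moves by 0.6 kcal/mol.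

Among 163 counted pairs that 135 reactions of the class form, a gap moves by 0.2 kcal/mol in the median where a barrier moves by 0.2 kcal/mol (sizes alone), and by 0.6 kcal/mol or less in eight pairs of ten; of the 91 pairs with a called gap in the gas phase the order is the same in the conductor-like model of toluene for 86, the other way round for none and too close to call for 5; the class's count takes in this pair too.

For a further pair of this class, the estimate of the gap in the conductor-like model of toluene is the gap in the gas phase, to within 0.6 kcal/mol in eight cases of ten; a single barrier moves no further here than a gap: 0.2 kcal/mol in the median against 0.2 kcal/mol; these numbers are on the change of medium alone, not on how true the continuum model is.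

With 0.6 kcal/mol, the move of this pair's gap lies within the allowance of 0.6 kcal/mol; and the order stands: the lower barrier is the 4-methoxyphenyl member's in the gas phase and in the conductor-like model of toluene.

How often such an estimate holds was counted on some computed cases of the class; for further cases it may hold less often.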